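Look first at what hangs on the reacting atoms in `CC(=O)[N:6]=[S@:8](C(F)F)[CH2:3][C:9](C)=[CH2:4]>>CC(=O)[N:6]([CH2:4][C:9](C)=[CH2:3])[S:8]C(F)F`. S8 carries the difluoromethyl group and is double-bonded to N6, which bears the acetyl group. S8 also holds the methylene carbon C3. C3 is joined to C9, which carries a methyl group and is double-bonded to the terminal methylene carbon C4. In the product, N6 holds C4 and stays on S8. So C4-N6 forms, C3-S8 breaks, C9-C3 rises to a double bond and C4-C9 drops to a single bond. As drawn, from left to right, this step is a [2,3] rearrangement of an allyl sulfilimine to an N-allyl sulfenamide.

From the structures one would expect the acetyl group to draw the lone pair of N6 into the carbonyl and so to raise the barrier somewhat. The forecaster reasoned that the difluoromethyl group should make C3-S8 easier to break and offset part of that rise. The forecaster pictured a cyclic transition state with well synchronized bond changes and no charged intermediate. The forecaster argued that a weak sulfur-nitrogen double bond, a carbon-sulfur bond and a carbon-carbon double bond would be traded for a normal carbon-nitrogen bond, a sulfur-nitrogen single bond and a new carbon-carbon double bond. The charge separation of the sulfilimine should disappear, and the amide-type nitrogen of the product should add stabilization. A negative reaction energy was therefore expected.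

Now the height of the climb. The setting, unless another is named: electronic energy, ωB97M-V/def2-TZVP//B3LYP-D3(BJ)/def2-SVP, the gas phase, with a barrier measured from the reactant at its lowest located minimum. For this step the calculation finds a 23.2 kcal/mol barrier in electronic energy above the reactant at its lowest located minimum at ωB97M-V/def2-TZVP//B3LYP-D3(BJ)/def2-SVP in the gas phase. The blind forecast of 19.0 kcal/mol for the barrier in electronic energy above the reactant at its lowest located minimum at ωB97M-V/def2-TZVP//B3LYP-D3(BJ)/def2-SVP in the gas phase lies 4.2 kcal/mol under the calculated value.

Zero-point energy is the vibrational energy that a molecule keeps even at absolute zero. With it included, the barrier stands as a 22.5 kcal/mol barrier in electronic energy with zero-point energy above the reactant at its lowest located minimum at ωB97M-V/def2-TZVP//B3LYP-D3(BJ)/def2-SVP in the gas phase. Enthalpy comes next, with a 22.1 kcal/mol barrier in enthalpy above the reactant at its lowest located minimum at ωB97M-V/def2-TZVP//B3LYP-D3(BJ)/def2-SVP in the gas phase. Free energy brings a 24.2 kcal/mol barrier in free energy (harmonic, 1 atm) above the reactant at its lowest located minimum at ωB97M-V/def2-TZVP//B3LYP-D3(BJ)/def2-SVP in the gas phase. Treating the low modes after Grimme gives a 23.1 kcal/mol barrier in free energy (low modes after Grimme, 1 atm) above the reactant at its lowest located minimum at ωB97M-V/def2-TZVP//B3LYP-D3(BJ)/def2-SVP in the gas phase. Moving the standard state, the harmonic treatment gives a 24.2 kcal/mol barrier in free energy (harmonic, 1 M) above the reactant at its lowest located minimum at ωB97M-V/def2-TZVP//B3LYP-D3(BJ)/def2-SVP in the gas phase. The Grimme treatment then gives a 23.1 kcal/mol barrier in free energy (low modes after Grimme, 1 M) above the reactant at its lowest located minimum at ωB97M-V/def2-TZVP//B3LYP-D3(BJ)/def2-SVP in the gas phase.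

One more question is where the count begins. The minimum at the reactant end of the path is a starting point of its own. Counted from there, the calculation has a 23.2 kcal/mol barrier in electronic energy above the minimum at the reactant end of the path at ωB97M-V/def2-TZVP//B3LYP-D3(BJ)/def2-SVP in the gas phase.

Where does the step lead? The reaction comes to a -25.9 kcal/mol reaction energy in electronic energy between the reactant and the product, each at its lowest located minimum at ωB97M-V/def2-TZVP//B3LYP-D3(BJ)/def2-SVP in the gas phase. The blind forecast of -27.0 kcal/mol for the reaction energy in electronic energy between the reactant and the product, each at its lowest located minimum at ωB97M-V/def2-TZVP//B3LYP-D3(BJ)/def2-SVP in the gas phase lies 1.1 kcal/mol under the calculated value and counts as a hit. The path itself has a -21.9 kcal/mol reaction energy in electronic energy between the minima at the two ends of the path at ωB97M-V/def2-TZVP//B3LYP-D3(BJ)/def2-SVP in the gas phase. A final figure is a -27.8 kcal/mol reaction energy in electronic energy between the minima at the two ends of the path at B3LYP-D3(BJ)/def2-SVP in the gas phase.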